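What could the forecaster see, and what not? It had the drawn structures, the list of bonds that change, and the method; it had no energy, no length and no bond order. The reactant `[N:9]1=[CH:5][NH:3][CH:6]=[CH:8][CH:2]1[OH:4]` is a six-membered ring. C2 bears the hydroxyl oxygen O4 and is joined to N9 and to C8. N3 carries a hydrogen and is joined to C5 and to C6. The products are the open chain `[H]/[N:3]=[CH:5]/[N:9]=[CH:2]\[OH:4]` and `[CH:6]#[CH:8]`. Two ring bonds break, C2-C8 and N3-C6, and the atoms C6 and C8 leave as one small molecule.

From these structures the forecaster pictured a cycloreversion in which both ring bonds would break in one event. The forecaster reasoned that trading two single bonds for a triple bond and an open chain would be costly. It thought that the lone pairs on N3 and on O4 could ease the climb somewhat, and on those grounds it guessed its barrier. The forecaster argued that C2 should be supported by O4 and by N9 once C2-C8 stretches, so C2-C8 was expected to be the more stretched of the two breaking bonds. The forecaster judged the step to be strongly endothermic, so the saddle point should lie toward the product side.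

What has to be known first is the geometry. How long are the two bonds before anything happens? The optimised ring has C2-C8 measuring 1.51 Å at the reactant end of the path and N3-C6 measuring 1.39 Å. How long is the carbon-carbon bond at the top of the path? There the structure shows C2-C8 measuring 2.16 Å at the transition state. On this length, the forecast of 2.30 Å for C2-C8 is 0.14 Å longer than the calculated value and counts as a hit. The carbon-nitrogen bond is the next to ask about, and the saddle point has N3-C6 measuring 2.10 Å. The forecast of 2.10 Å for N3-C6 is exactly the calculated value and counts as a hit.

Is this point a true saddle point, and what moves in it? The frequencies show a single imaginary frequency of 587i cm-1. Within that mode, C2-C8 makes up 55% of the stretching of the two breaking bonds in the imaginary mode, and N3-C6 makes up 45% of the stretching of the two breaking bonds in the imaginary mode.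

A length alone does not tell how much bonding remains, so a definition is needed: by bond order is meant the Wiberg bond order in the IAO basis, by charge the IAO charge, at B3LYP-D3(BJ)/def2-SVP. In these terms, the bond order of C2-C8 at the transition state, 0.34, and that of N3-C6, 0.36, are about the same. The departing pair of carbons shows C6-C8 with a bond order of 2.49 at the transition state. Within the chain that stays, the calculation finds N3-C5 with a bond order of 1.48 and C2-N9 with a bond order of 1.36. How far along is the breaking as a whole? Here on average the two breaking bonds stand at 67% of their change in bond order. Concerning where the saddle point lies on the path, the blind forecast that the transition state would be late holds: the saddle point is late.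

What remains is the energy, and that needs a convention: what follows is electronic energy at M06-2X/def2-TZVP on geometries from B3LYP-D3(BJ)/def2-SVP in the gas phase wherever nothing else is named, with each barrier counted from the minimum at the reactant end of the path. What does the fragmentation cost from one end to the other? The two minima are separated by a 44.2 kcal/mol reaction energy in electronic energy between the minima at the two ends of the path at M06-2X/def2-TZVP//B3LYP-D3(BJ)/def2-SVP in the gas phase. How high is the top, and does the answer depend on the functional? Across the three methods, the barrier in electronic energy above the minimum at the reactant end of the path in the gas phase, always with the saddle point and the minima on both sides as optimised at B3LYP-D3(BJ)/def2-SVP, comes to 74.0 kcal/mol at B3LYP-D3(BJ)/def2-SVP, 76.3 kcal/mol at ωB97M-V/def2-TZVP and 76.0 kcal/mol at M06-2X/def2-TZVP. For the height of the climb, the blind forecast of 52.0 kcal/mol for the barrier in electronic energy above the minimum at the reactant end of the path at M06-2X/def2-TZVP//B3LYP-D3(BJ)/def2-SVP in the gas phase lies 24.0 kcal/mol under the calculated value.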